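Which bonds have to be made and broken between the labelled atoms of `O=C[C:7]([CH:9]=[C:10]=[O:2])=[O:5].C[CH:4]=[O:3]>>C[C@H:4]1[O:5][C:7](C=O)=[CH:9][C:10](=[O:2])[O:3]1`? As drawn, from left to right, this step is a [4+2] cycloaddition of an alpha-oxoketene with a carbonyl compound to a 1,3-dioxin-4-one.

O5-C4 and C10-O3 are the two new bonds on the product side, and no bond is lost outright. C4-O3 drops to a single bond, O5-C7 drops to a single bond, and C9-C10 drops to a single bond, while C7-C9 rises to a double bond. On the left stand two molecules. The ketene `[O:2]=[C:10]=[CH:9][C:7](=[O:5])C=O` is an open chain: C10 is the ketene carbon, double-bonded to both C9 and O2; C9 carries one hydrogen; C7 is a ketone carbon, double-bonded to O5, and it also bears a formyl group. The other molecule, `C[CH:4]=[O:3]`, is acetaldehyde, with O3 double-bonded to C4, and C4 bears a hydrogen and a methyl group. On the right stands one molecule, `C[C@@H:4]1[O:3][C:10](=[O:2])[CH:9]=[C:7](C=O)[O:5]1`, a six-membered ring of C4, O5, C7, C9, C10 and O3. In it C4 lies between the ring oxygens O3 and O5 and is a stereocentre, drawn with one configuration. C7 carries the formyl group beside its ring bond to O5, and C10 is a carbonyl carbon bearing O2 next to O3.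

All energies are electronic energies in the gas phase; the two levels differ in how the energy is computed, not in the structures: the geometries are those of B3LYP-D3(BJ)/def2-SVP; a reaction energy is the difference between the separate, relaxed molecules of the two sides. This step's reaction energy is -31.0 kcal/mol at B3LYP-D3(BJ)/def2-SVP and -23.8 kcal/mol at B3LYP-D3(BJ)/def2-TZVP; the shift is +7.2 kcal/mol. Among the 473 steps counted for this class, the median shift is +7.6 kcal/mol and eight of ten fall between +6.4 kcal/mol and +9.2 kcal/mol; this step, one of those counted, lies inside that span. Given a further step of the class, add 7.6 kcal/mol to the value at B3LYP-D3(BJ)/def2-SVP, and the result estimates that step's reaction energy at B3LYP-D3(BJ)/def2-TZVP, give or take 1.6 kcal/mol, as far as that span reaches from the median; that margin is on the change of level alone. Applied to this step, the rule turns -31.0 kcal/mol into -23.4 kcal/mol (plus 7.6 kcal/mol), where B3LYP-D3(BJ)/def2-TZVP gives -23.8 kcal/mol; the difference, 0.4 kcal/mol, is inside the margin. For steps of this kind the more reliable ωB97M-V/def2-TZVP puts the reaction energy about 6 kcal/mol lower than B3LYP-D3(BJ)/def2-TZVP does, which would make it about -30 kcal/mol for this step.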